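`FC(F)(F)[C:5]#[CH:9].c1ccc2c(c1)O[B:7]([Br:1])O2`

I read the drawing. C5 carries the trifluoromethyl group. C5 is triple-bonded to C9. C9 carries the one hydrogen of that partner. The alkyne has two different ends: C5 is the end with the trifluoromethyl group, C9 the end with the hydrogen. On the other partner, B7 carries Br1. B7 also carries two oxygens. Those two oxygens sit on neighbouring carbons of a benzene ring, and they tie B7 into a second ring.

The step as drawn is `FC(F)(F)[C:5]#[CH:9].c1ccc2c(c1)O[B:7]([Br:1])O2>>FC(F)(F)/[C:5](=[CH:9]/[Br:1])[B:7]1Oc2ccccc2O1`.

As drawn, from left to right, this step is a haloboration of an alkyne, boron and the halogen adding to one side over four centres.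

Now I count what changes. On the right, B7 is bonded to C5. C5-B7 forms. On the right, Br1 is bonded to C9. C9-Br1 forms. B7-Br1 breaks. That makes two bonds forming and one breaking. C5-C9 is drawn triple on the left and double on the right. The trifluoromethyl group stays on C5. The hydrogen stays on C9. The two oxygens stay on B7. Which end takes which atom is fixed by the drawing: B7 goes to C5, Br1 goes to C9. Br1 has changed partners, B7 on the left and C9 on the right.

I fix my terms. Energies are given in electronic energy at B3LYP-D3(BJ)/def2-SVP in the gas phase and a barrier is counted from the complex of the two partners, unless something else is named. By bond order is meant the Wiberg bond order in the IAO basis, by charge the IAO charge.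

I watch B7, C5 and C9. 1% into the stretch of the path in which the bonds change, the electronic energy at B3LYP-D3(BJ)/def2-SVP in the gas phase stands at 18.5 kcal/mol above the complex of the two partners; C5-B7 is 2.45 Å long (bond order 0.09), C9-Br1 is 2.90 Å long (0.02), B7-Br1 is 1.93 Å long (1.10).

Where does the transition state lie? The transition state is reached at 23% of the stretch of the path in which the bonds change.

I want its height. The climb to that point comes out as a 29.8 kcal/mol barrier in electronic energy above the complex of the two partners at B3LYP-D3(BJ)/def2-SVP in the gas phase. Beside it stands a 35.7 kcal/mol barrier in electronic energy above the complex of the two partners at ωB97M-V/def2-TZVP//B3LYP-D3(BJ)/def2-SVP in the gas phase.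

How far have the three bonds come there? At the transition state the three forming and breaking bonds stand, on average, at 39% of their change in bond order; under 40% counts as early and over 60% as late, so it is early; the per cent of the stretch measures something else, the place on the way.

Do the bonds change together or one after the other? Along the path C9-Br1 and B7-Br1 change together.

Br1 is the atom in both of those bonds. I take each bond's own mark now. C5-B7 has made half of its change by 19% of the stretch of the path in which the bonds change. For the bond at C9, C9-Br1 has made half of its change by 29% of that stretch. For the bond at B7, B7-Br1 has made half of its change by 33% of that stretch.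

The path runs in one stage.

I go on to C9 and Br1. 99% into the stretch of the path in which the bonds change, the electronic energy at B3LYP-D3(BJ)/def2-SVP in the gas phase stands at 15.6 kcal/mol below the complex of the two partners; C5-B7 is 1.55 Å long (bond order 0.92), C9-Br1 is 1.91 Å long (1.04), B7-Br1 is 3.02 Å long (0.06).

The point at 99% of that stretch is not the path's end: its energy stands 9.8 kcal/mol above the minimum at the product end of the path.

The calculation finds a reaction energy that comes to -25.4 kcal/mol in electronic energy between the minima at the two ends of the path at B3LYP-D3(BJ)/def2-SVP in the gas phase.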